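`C[C:2]#[CH:1].FC(F)(F)c1cccc([S:6][OH:8])c1`

What stays the same in both reactions: the alkyne `C[C:2]#[CH:1]`, with C1 as the terminal carbon and C2 as the carbon bearing the methyl group, and the reacting unit of its partner, where S6 is bonded to O8 and O8 carries H8. Written out for each member: `C[C:2]#[CH:1].FC(F)(F)c1cccc([S:6][OH:8])c1>>C/[CH:2]=[CH:1]/[S@:6](c1cccc(C(F)(F)F)c1)=[O:8]` and `C[C:2]#[CH:1].C1CC1[S:6][OH:8]>>C/[CH:2]=[CH:1]/[S@:6](C1CC1)=[O:8]`.

Reading the drawings, H8 moves from O8 to C2, and C1 bonds to S6. So C2-H8 forms, C1-S6 forms and O8-H8 breaks, all in the same step. O8 stays on S6, with S6-O8 going from single to double, and C2-C1 goes from triple to double as drawn.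

The one change is the group on S6: 3-(trifluoromethyl)phenyl in one member, cyclopropyl in the other. It sits directly on an atom that gains a bond, and one atom away from the O8-H8 bond that breaks.

Open questions for later me: what does the swap do to the barrier, how do the three bonds look at each transition state, and where does each step end?

Unless something else is named, an energy here is an electronic energy at ωB97M-V/def2-TZVP on geometries from B3LYP-D3(BJ)/def2-SVP in the gas phase and a barrier is counted from the separated molecules. In the calculation, going from the cyclopropyl member to the 3-(trifluoromethyl)phenyl member lowers the barrier in electronic energy above the separated molecules at ωB97M-V/def2-TZVP//B3LYP-D3(BJ)/def2-SVP in the gas phase by 1.9 kcal/mol, from 19.0 kcal/mol to 17.1 kcal/mol.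

Now the transition states, beginning at S6, where the group is attached. The bond orders are of Wiberg's kind, in the IAO basis, at B3LYP-D3(BJ)/def2-SVP. The optimised structures show C2-H8 at 1.46 Å and C1-S6 at 2.37 Å and O8-H8 at 1.16 Å at the transition state of the cyclopropyl member, and C2-H8 at 1.40 Å and C1-S6 at 2.38 Å and O8-H8 at 1.20 Å at the transition state of the 3-(trifluoromethyl)phenyl member. Setting the two side by side, the two members are about the same in the C1-S6 distance, the share of its change in bond order that C2-H8 has made, the share of its change in bond order that C1-S6 has made and the share of its change in bond order that O8-H8 has made, all at the transition state.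

What about O8-H8, one atom along from S6? O8-H8 at the transition state of the 3-(trifluoromethyl)phenyl member, 1.20 Å, is longer than that bond at the transition state of the cyclopropyl member, 1.16 Å.

Then the other bond to H8, C2-H8, out on the alkyne. C2-H8 at the transition state of the cyclopropyl member, 1.46 Å, is longer than that bond at the transition state of the 3-(trifluoromethyl)phenyl member, 1.40 Å.

Within each member, how do the two bonds to H8 stand against each other? At the transition state of the cyclopropyl member, O8-H8 and C2-H8 are about equally far along, and at the transition state of the 3-(trifluoromethyl)phenyl member, O8-H8 and C2-H8 are about equally far along.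

On to where each step ends, with the products `C/C=C/[S@@](=O)c1cccc(C(F)(F)F)c1` and `C/C=C/[S@@](=O)C1CC1`. Computed for these, the reaction energy in electronic energy between the separate, relaxed molecules of the two sides at ωB97M-V/def2-TZVP//B3LYP-D3(BJ)/def2-SVP in the gas phase for the cyclopropyl member, -29.3 kcal/mol, is lower than that for the 3-(trifluoromethyl)phenyl member, -27.7 kcal/mol.

Back to the barriers for the last entry in these notes: the barrier in electronic energy above the separated molecules at B3LYP-D3(BJ)/def2-SVP in the gas phase for the cyclopropyl member, 11.8 kcal/mol, and that for the 3-(trifluoromethyl)phenyl member, 11.7 kcal/mol, are about the same.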